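Note to self, groups at the reacting atoms, straight off the drawing `[H]/[N:9]=[C:1](\C)C(C)(C)[C:8](C)([OH:3])[CH3:4]>>CC(C)([C:1](C)([NH2:9])[CH3:4])[C:8](C)=[O:3]`: on the left, C1 is an imine carbon that bears a methyl group and, through its double bond, N9 with one hydrogen; on C8 sit a hydroxyl group, O3 with H3, and two methyl groups, C4 being one of them. Between C1 and C8 stands a single quaternary carbon with two methyl groups of its own.

A carbon-carbon bond forms, a hydrogen-nitrogen bond forms, a carbon-carbon bond breaks, a hydrogen-oxygen bond breaks, a carbon-oxygen single bond becomes a double bond and a carbon-nitrogen double bond becomes a single bond: this step and the other members of its class, steps that start from one molecule, taken from a public data set and computed anew, share this pattern of bonds. In the steps of one class the same bonds change and the same ones share an atom; the members have at most 10 non-hydrogen atoms.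

The reactant is a hydroxy imine, an open chain in which the imine end and the tertiary alcohol end share that one carbon as their neighbour. Four atoms beyond C1 and C8 need watching. C8-C4 breaks and C4-C1 forms: the methyl carbon C4 is bonded to C8 on the left and to C1 on the right. O3-H3 breaks and N9-H3 forms: the hydrogen H3 belongs to O3 on the left and to N9 on the right. C8-O3 rises to a double bond, and C1-N9 drops to a single bond. At the saddle point the reacting atoms C8, C4, C1, N9, H3 and O3 form a ring of six atoms, and the quaternary carbon stands outside that ring. The product is an amino ketone. C8 is now a ketone carbon with O3 doubly bonded and one methyl group, while C1 is now a saturated carbon bearing two methyl groups, C4 among them, and an amino group made up of N9, H3 and the hydrogen N9 already had.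

In this class one molecule passes through the saddle point; its barriers here are measured from the minimum at the reactant end of the path, at B3LYP-D3(BJ)/def2-SVP, on that level's own geometries and harmonic frequencies, the gas ideal at 1 atm, 298.15 K. From electronic to Gibbs free energy a barrier adds three changes: zero-point energy, thermal enthalpy, and entropy times minus the temperature. The electronic barrier of this step, 55.0 kcal/mol, becomes 52.2 kcal/mol in free energy: the correction amounts to -2.8 kcal/mol. -2.8 kcal/mol is the median correction over 30 of the class's steps, and -4.2 kcal/mol to -1.8 kcal/mol holds four in five of them; the step told here lies inside that range. A margin of 1.4 kcal/mol around the electronic barrier less 2.8 kcal/mol took in at least four in five of these steps: keep it for a further step. On this step the rule predicts 52.2 kcal/mol, the calculation finds 52.2 kcal/mol, 0.0 kcal/mol away, inside the margin.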